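How high is the barrier of this step, and how far does that number depend on the calculation behind it?

Start with the groups on the reacting atoms in the reactant, `C[S@:6](=[O:9])[CH2:3][CH2:2]c1ccccn1`. S6 is the sulfoxide sulfur: it carries O9, a methyl group and the methylene carbon C3, and its configuration is drawn as a defined one. C3 bears two hydrogens and is joined to C2, a second methylene carbon. C2 carries H2, another hydrogen and a pyridine ring, attached through the ring carbon next to the ring nitrogen. That ring has six members. The reacting atoms form an open chain, O9 on S6, S6 on C3, C3 on C2 and H2 on C2, with the ring on the carbon that holds H2 and the sulfur on its neighbour. The reaction as drawn is `C[S@:6](=[O:9])[CH2:3][CH2:2]c1ccccn1>>C[S:6][OH:9].c1ccc([CH:2]=[CH2:3])nc1`. As drawn, from left to right, this step is a sulfoxide syn elimination.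

One reactant gives two products, and the methyl group and the pyridine ring stay where they are. Two bonds break: H2-C2 and C3-S6. One bond forms, H2-O9, between the hydrogen taken from C2 and the oxygen on S6. C2-C3 rises to a double bond, and S6-O9 drops to a single bond. The sulfur fragment leaves as `C[S:6][OH:9]`, methanesulfenic acid, in which S6 now bears the methyl group and O9, and O9 bears the former H2. The carbon fragment is `[CH2:3]=[CH:2]c1ccccn1`, a pyridine ring with a new vinyl group, where C2 bears the ring and one hydrogen and C3 bears two hydrogens.

Geometries from B3LYP-D3(BJ)/def2-SVP; on them electronic energies in the gas phase, barriers from the reactant at its lowest located minimum. +1.7 kcal/mol: by so much this step's barrier moves from M06-2X/def2-TZVP, 30.6 kcal/mol, to ωB97M-V/def2-TZVP, 32.3 kcal/mol. The class's own record, 62 steps computed alike: a median move of +1.6 kcal/mol, eight of ten from +1.2 kcal/mol to +1.8 kcal/mol: this step lies inside that span. The barrier at M06-2X/def2-TZVP with the class's median added came within 0.4 kcal/mol of the barrier at ωB97M-V/def2-TZVP in eight of ten or more of these steps: allow for as much on a next step of the class. For this step the sum is 32.2 kcal/mol and the barrier at ωB97M-V/def2-TZVP 32.3 kcal/mol: 0.1 kcal/mol apart, within the allowance; taken as it is, the barrier at M06-2X/def2-TZVP misses that at ωB97M-V/def2-TZVP by 1.7 kcal/mol; this step is one of the 62 steps counted.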